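This case can be opened from the drawn structures alone. The azide `C[N:5]=[N+:8]=[N-:1]` has a methyl group on N5; N8, in the middle of the chain, carries the positive formal charge, and N1, at the end of the chain, carries the negative one. The alkene `C[C:6](C)=[CH:2]C1OCCO1` has two methyl groups on C6, and C2 carries one hydrogen and a ring carbon that stands between two oxygen atoms. That ring has five members, two of them oxygen atoms. Its bonds are drawn alike on both sides of the arrow.

As drawn, the reaction reads `C[N:5]=[N+:8]=[N-:1].C[C:6](C)=[CH:2]C1OCCO1>>C[N:5]1[N:8]=[N:1][C@H:2](C2OCCO2)[C:6]1(C)C`. As drawn, from left to right, this step is a 1,3-dipolar cycloaddition of an azide to an alkene.

Two new bonds are drawn, N5-C6 and N1-C2, and they close a ring through N5, N8, N1, C2 and C6. N5-N8 drops to a single bond, and C6-C2 drops to a single bond. In the drawn product, C2 bears four different groups: N1, C6, a hydrogen and the ring carbon. C6 bears N5, C2 and its two methyl groups. The drawing settles which atoms end up joined. It leaves open the height of the climb and the position of the transition state.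

Throughout this discussion, unless something else is named, an energy here is an electronic energy at B3LYP-D3(BJ)/def2-SVP in the gas phase and a barrier is counted from the complex of the two partners. Likewise, bond orders are Wiberg bond orders in the IAO basis and charges are IAO charges.

Where does the transition state lie? The transition state is reached at 41% of the stretch of the path in which the bonds change. And how far have the bond changes come at that saddle point? Judged by how far the bond changes have come at the transition state, 33% on average (under 40% early, over 60% late), the transition state is early; the per cent of the stretch says where it lies on the way, which is another measure. How high does the transition state stand? The calculation arrives at a barrier of 20.5 kcal/mol above the complex of the two partners, in electronic energy at B3LYP-D3(BJ)/def2-SVP in the gas phase. Beside it stands a barrier of 24.5 kcal/mol above the complex of the two partners, in electronic energy at ωB97M-V/def2-TZVP//B3LYP-D3(BJ)/def2-SVP in the gas phase. The path runs in one stage.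

The atoms to look at on the product side of the saddle point are N5, C6, N1 and C2. 51% into the stretch of the path in which the bonds change, the electronic energy at B3LYP-D3(BJ)/def2-SVP in the gas phase stands at 19.5 kcal/mol above the complex of the two partners; N5-C6 is 2.09 Å long (bond order 0.41), N1-C2 is 2.05 Å long (0.48). Then N5-C6 and N1-C2 come up once again. 96% into that stretch the energy stands at -11.2 kcal/mol; N5-C6 is 1.63 Å long (bond order 0.85), N1-C2 is 1.58 Å long (0.93). The path goes on beyond the point at 96% of that stretch: the energy there is still 10.5 kcal/mol above the minimum at the product end of the path. For the whole step, the calculation gives a reaction energy that comes to -21.7 kcal/mol between the minima at the two ends of the path, in electronic energy at B3LYP-D3(BJ)/def2-SVP in the gas phase.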